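Take the left side of `N#C[C-:6](C#N)[S+:5]=[C:9]1CCC[CH2:3]1>>N#C[CH:6](C#N)[S:5][C:9]1=[CH:3]CCC1`: two cyano groups sit on C6, which bears the formal negative charge, and S5, with the formal positive charge, links C6 to C9. C9 belongs to a five-membered carbon ring, and its ring neighbour C3 carries H3. On the right side the former H3 stands on C6, the ring holds a double bond between C9 and C3, and the formal charges on C6 and S5 are gone. Reading across the arrow, H3-C6 forms, H3-C3 breaks, C3-C9 rises to a double bond, and C9-S5 drops to a single bond. The step drawn here, read from left to right, is a 1,4-shift of a hydrogen in a thiocarbonyl ylide, from an alkyl group on one ylide carbon to the other ylide carbon, giving a vinyl sulfide.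

A sceptic stops here and asks what is meant by the height of this step. How high is the saddle point between the two structures? Is there one height to quote, or several, and how far apart do they stand? Which kind of energy is being named each time? These questions need a convention before any figure can be trusted. What follows is electronic energy at ωB97M-V/def2-TZVP on geometries from B3LYP-D3(BJ)/def2-SVP in the gas phase, with each barrier counted from the reactant at its lowest located minimum, wherever nothing else is named.

The calculation gives a barrier of 23.6 kcal/mol in electronic energy above the reactant at its lowest located minimum at ωB97M-V/def2-TZVP//B3LYP-D3(BJ)/def2-SVP in the gas phase. What has to be known next is what becomes of this figure once zero-point energy enters. The step then carries a barrier of 20.4 kcal/mol in electronic energy with zero-point energy above the reactant at its lowest located minimum at ωB97M-V/def2-TZVP//B3LYP-D3(BJ)/def2-SVP in the gas phase. The next kind to check is enthalpy. Here the step shows a barrier of 20.1 kcal/mol in enthalpy above the reactant at its lowest located minimum at ωB97M-V/def2-TZVP//B3LYP-D3(BJ)/def2-SVP in the gas phase.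

Free energy opens two further questions: how are the low modes treated, and which standard state is taken? With the harmonic treatment, the saddle point comes out with a barrier of 21.1 kcal/mol in free energy (harmonic, 1 atm) above the reactant at its lowest located minimum at ωB97M-V/def2-TZVP//B3LYP-D3(BJ)/def2-SVP in the gas phase. With the low modes after Grimme, the computed step has a barrier of 20.7 kcal/mol in free energy (low modes after Grimme, 1 atm) above the reactant at its lowest located minimum at ωB97M-V/def2-TZVP//B3LYP-D3(BJ)/def2-SVP in the gas phase.

The standard state of a free energy for a dissolved species is the fixed reference concentration at which that species is taken to stand. Does moving to that reference shift either figure? With the harmonic treatment, the step has a barrier of 21.1 kcal/mol in free energy (harmonic, 1 M) above the reactant at its lowest located minimum at ωB97M-V/def2-TZVP//B3LYP-D3(BJ)/def2-SVP in the gas phase. With the low modes after Grimme, it has a barrier of 20.7 kcal/mol in free energy (low modes after Grimme, 1 M) above the reactant at its lowest located minimum at ωB97M-V/def2-TZVP//B3LYP-D3(BJ)/def2-SVP in the gas phase.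

One thing remains to be known: where does the step lead once H3 has arrived on C6? The path shows a reaction energy of -13.3 kcal/mol in electronic energy between the minima at the two ends of the path at B3LYP-D3(BJ)/def2-SVP in the gas phase. The path also shows a reaction energy of -17.6 kcal/mol in electronic energy between the minima at the two ends of the path at ωB97M-V/def2-TZVP//B3LYP-D3(BJ)/def2-SVP in the gas phase.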